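Which bonds form and which break in `C[C:6](=O)[OH:11].C[C:8]#[N:12]>>C/[C:8](=[N:12]/[C:6](C)=O)[OH:11]`? Call it the first reaction, and follow the named atoms across the arrow. C6-N12 forms, which puts the carbonyl carbon of the acid on the nitrile nitrogen. O11-C8 forms, which puts the hydroxyl oxygen on the nitrile carbon. C6-O11 breaks, and that is the one bond lost. C8-N12 is a triple bond on the left of the arrow and a double bond on the right.

Now the molecules that carry those bonds. `C[C:6](=O)[OH:11]` is acetic acid: a methyl group on the carbonyl carbon C6, a carbonyl oxygen, and the hydroxyl oxygen O11. `C[C:8]#[N:12]` is acetonitrile: a methyl group on C8, and C8 tied to N12. The hydroxyl group has swapped carbons: O11 sits on C6 on the left and on C8 on the right, with its hydrogen on both sides of the arrow. The acetyl unit has moved from O11 onto N12. Nothing leaves, and every atom on the left turns up on the right.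

The product `C/[C:8](=[N:12]/[C:6](C)=O)[OH:11]` holds something neither starting molecule had: a nitrogen with a carbon on each side of it. C6 still carries its methyl group and its carbonyl oxygen, and now N12 as well. C8 carries its methyl group, the hydroxyl group and N12. In the calculation the reacting atoms C6, O11, C8 and N12 form a ring of four atoms at the saddle point. Going round that ring from C6, the atoms run O11, C8, N12 and back to C6.

What happens in `C[OH:1].N/[N:10]=[N:2]\O>>C[O:1][N:10](N)[NH:2]O`? Call it the second reaction, and read it the same way. `C[OH:1]` is methanol: a methyl group on O1, and O1 bonded to H1. `N/[N:10]=[N:2]\O` is a pair of nitrogens joined by a double bond, with a group on each end: an amino group on N10 and a hydroxyl group on N2. H1-N2 forms, which puts the hydrogen of the alcohol on N2. O1-N10 forms, which puts the methoxy oxygen on N10. O1-H1 breaks, and that is the one bond lost here. N2-N10 drops to a single bond.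

Methanol has added across the nitrogen pair, hydrogen to one end and oxygen to the other. In the product `C[O:1][N:10](N)[NH:2]O`, N10 carries three groups: the methoxy group, the amino group and N2. N2 carries the former H1, the hydroxyl group and N10. Every bond in that product is a single bond, which was untrue of the nitrogen partner on the left. Here too the calculation has the reacting atoms in a ring of four atoms at the saddle point. Going round it from O1, the atoms run H1, N2, N10 and back to O1.

Side by side, the two drawings share a shape. Each has two partners on the left and one molecule on the right, with nothing split off. In each, a single bond of one partner is lost, and its two ends go onto the two ends of a multiple bond of the other partner. That multiple bond stays between the same two atoms, with one bond fewer between them: triple to double in the acid and nitrile, double to single in the nitrogen partner. Neither drawing holds a ring in any molecule or a formal charge on any atom.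

The differences are just as plain. The bond lost in the first reaction joins carbon to oxygen, and the bond lost in the second joins oxygen to hydrogen. The multiple bond joins carbon to nitrogen in the first reaction and nitrogen to nitrogen in the second. The new bonds are carbon to nitrogen and carbon to oxygen in the first reaction, hydrogen to nitrogen and oxygen to nitrogen in the second. The ring of the first reaction is all heavy atoms, and the ring of the second holds three heavy atoms and a hydrogen. In the first reaction every hydrogen stays on its own atom across the arrow, and in the second one hydrogen changes atoms.

With the two drawings laid next to each other, in the second reaction a hydrogen is among the atoms whose bonds form or break, in the first reaction none is; both start from two molecules and end as one; the two are paired because their electronic barriers lie within 5.0 kcal/mol, their heavy atoms within three, they share no molecule and are not of one class. Each barrier is counted from the separated molecules; all stand at ωB97M-V/def2-TZVP on geometries from B3LYP-D3(BJ)/def2-SVP in the gas phase. Temperature 298.15 K; zero-point and thermal terms from a frequency calculation at B3LYP-D3(BJ)/def2-SVP. For the first reaction, in kcal/mol: 57.8 in electronic energy, 57.9 with zero-point energy, 57.2 as an enthalpy, 69.4 as a free energy (harmonic, 1 atm), 67.5 as a free energy (low modes after Grimme, 1 M). For the second reaction, in kcal/mol: 61.7 in electronic energy, 60.6 with zero-point energy, 60.0 as an enthalpy, 71.3 as a free energy (harmonic, 1 atm), 69.6 as a free energy (low modes after Grimme, 1 M).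

Both left-hand sides carry a pair of partners, acid with nitrile and alcohol with the nitrogen compound. From 1 atm to 1 M both free-energy barriers fall by 1.9 kcal/mol at 298.15 K (RT ln 24.46): in each reaction two molecules become one saddle point. What is left of the last step once the standard state is set aside, about -0.1 in the first reaction and about +0.2 kcal/mol in the second, is the low modes' treatment after Grimme. In electronic energy the second reaction's barrier is the higher by 3.9 kcal/mol, in free energy (low modes after Grimme, 1 M) by 2.1 kcal/mol: the gap has shrunk by 1.8 kcal/mol. Step by step, the first reaction's barrier less the second's changes by +1.2 with zero-point energy, by -0.1 on the way to enthalpy, by +0.9 on the way to free energy and by -0.2 kcal/mol in the last step: together +1.8 kcal/mol, from -3.9 kcal/mol in electronic energy to -2.1 kcal/mol in free energy (low modes after Grimme, 1 M); a plus raises the first reaction's barrier against the second's. No other step moves the gap as far as zero-point energy does; among pairs of this kind (a hydrogen at the changing bonds in one reaction alone; both from two molecules to one) drawn as this one is, computed alike, in which one step leads at all, it is that step in 57 of every 100. With zero-point energy the second reaction's barrier changes by -1.1 and the first reaction's by +0.1 kcal/mol: the lower step, by 1.2 kcal/mol, is the second reaction's.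

O1-H1 sits at the hydroxyl end of the methanol partner, with the methyl group on the other side of O1. Counted in the calculation, the first reaction has seven modes above 2,500 cm-1 in the two separate molecules and seven at the saddle point; the second has seven and six; in both the first count equals the number of bonds to hydrogen atoms; the second reaction has one such mode fewer at its saddle point and one bond to hydrogen that breaks, O1-H1; the first reaction has none fewer and none that breaks.

In the first reaction the hydrogens sit on two methyl groups and one hydroxyl group, and in the second on one methyl group, two hydroxyl groups and one amino group. In the calculation, with the stretches of those hydrogens set beside everything else, of the two zero-point steps the modes above 2,500 cm-1 give +0.1 in the first reaction and -6.2 kcal/mol in the second, 6.3 kcal/mol apart, the lower in the second reaction; all other modes together give 0.0 in the first and +5.1 kcal/mol in the second.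

Our pair has a hydrogen at the changing bonds on the methanol side alone, and the zero-point step is the lower where a hydrogen is among the atoms whose bonds form or break, as in 67 of 100 pairs of this kind; here every pair of the kind is counted, whichever step leads, and only the two zero-point steps are compared. The modes above 2,500 cm-1 are the stretches of the bonds to hydrogen; in the second reaction the hydrogen whose bond breaks has no such stretch at the saddle point, and that stretch's zero-point energy comes off the barrier; of the 6.3 kcal/mol that the modes above 2,500 cm-1 put between the two zero-point steps, all other modes together take back 5.1 kcal/mol.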